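Start at the reactant end of the path, before any bond has started to change, and read the step as drawn: `C/[C:1]([N:2]=[N+:8]=[N-:9])=[N:3]\c1ccc(Cl)cc1>>C[c:1]1[n:2][n:8][n:9][n:3]1-c1ccc(Cl)cc1`. On the left there is an open chain. Carbon C1 carries a methyl group and is joined by a double bond to N3, and N3 carries the chlorophenyl ring. The other bond from C1 goes to N2, the first nitrogen of an azide chain that runs N2, N8, N9, with a formal plus charge on N8 and a formal minus charge on N9. N3 and N9 have no bond between them here.

The molecule on the right has a five-membered ring of one carbon and four nitrogens, with the methyl group on the carbon and the chlorophenyl ring on a nitrogen next to it. No bond to the methyl group or to the chlorophenyl ring changes in the drawing. All the action sits in the run of atoms N3, C1, N2, N8, N9. Its two ends, N3 and N9, are the atoms that meet. N3-N9 is the one new bond, and no bond breaks. The bonds N3-C1, C1-N2, N2-N8 and N8-N9 change order in the same step.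

The step drawn here, read from left to right, is an azide-tetrazole ring closure.

For anyone planning to make either compound, a few things are open. How many stages does the path run in? Where does the top of the climb lie, how high is it, and how far have the bond changes come there? And where does the ring form end up in energy against the open form?

Two ground rules for the numbers. Energies are given in electronic energy at B3LYP-D3(BJ)/def2-SVP in the gas phase, unless something else is named, and a barrier is counted from the minimum at the reactant end of the path. Bond orders are Wiberg bond orders in the IAO basis and charges are IAO charges.

The pair to watch is N3 and N9, the two atoms that have to join. Take a point on the climb and check the gap between them. 25% into the stretch of the path in which the bonds change, the electronic energy at B3LYP-D3(BJ)/def2-SVP in the gas phase stands at 14.0 kcal/mol above the minimum at the reactant end of the path; N3-N9 is 2.25 Å long (bond order 0.26).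

Now the shape of the path as a whole. The path runs in one stage.

Next comes the top of the climb. The transition state lies at 33% of the stretch of the path in which the bonds change. The height of that top comes out as a barrier of 14.3 kcal/mol in electronic energy above the minimum at the reactant end of the path at B3LYP-D3(BJ)/def2-SVP in the gas phase. Beside it stands a barrier of 15.1 kcal/mol in electronic energy above the minimum at the reactant end of the path at ωB97M-V/def2-TZVP//B3LYP-D3(BJ)/def2-SVP in the gas phase. Judged by how far the bond changes have come, the transition state is early.

Now cross to the far side of the top and look at the same pair, N3 and N9, once again. 51% into the stretch of the path in which the bonds change, the electronic energy at B3LYP-D3(BJ)/def2-SVP in the gas phase stands at 13.0 kcal/mol above the minimum at the reactant end of the path; N3-N9 is 1.97 Å long (bond order 0.52). At 51% of that stretch the path is not yet at its end: the energy there lies 24.3 kcal/mol above the minimum at the product end of the path. Over the step as drawn, the calculation gives a reaction energy in electronic energy between the minima at the two ends of the path at B3LYP-D3(BJ)/def2-SVP in the gas phase that comes to -11.3 kcal/mol.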